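What does a reader see first in `C=[C:2]1C[CH:9]=[C:4](O)[O:7]1`? The forecaster thought at once of a ring contraction. The drawn reactant is a five-membered ring that holds O7, with an exocyclic methylene group on C2 and a hydroxyl group on C4. The product `C=[C:2]1C[CH:9]1[C:4](O)=[O:7]` is a three-membered carbon ring that bears a carboxylic acid group. To get from one to the other, C2-O7 breaks and C2-C9 forms.

What has to be known before a barrier can be named? The forecaster reasoned that the methylene group on C2 should ease the exchange of partners at that carbon. It reasoned that the hydroxyl group on C4 should help C9 to reach for C2. Against this the forecaster argued that the small ring to be made and the awkward shape of such a shift would be costly, and it expected a price in charge separation as well. A neutral molecule with no catalyst was expected to pay a high price for all this.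

And where on the path would the saddle point lie? The forecaster reasoned that bond breaking and bond making should be coupled and that the overall energy change should be small. It concluded that the transition state would be central. The carbon-oxygen bond was expected to be stretched beyond an ordinary single bond yet still partly in place, and the new carbon-carbon bond was expected to be still long.

Now the calculation, one question at a time. Is the located structure a true saddle point? It has a single imaginary frequency of 573i cm-1, and the reacting atoms C2, C9, C4 and O7 form a ring of four atoms there.

How close has C9 come to C2? The optimised structure shows a C2-C9 distance of 2.13 Å at the transition state, against a C2-C9 distance of 1.48 Å at the product end of the path. On this distance, the blind forecast of 2.10 Å for C2-C9 at the transition state was 0.03 Å too short, which counts as a hit.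

How long is the bond to oxygen at the same point? It starts with a C2-O7 distance of 1.39 Å at the reactant end of the path, and the saddle point has a C2-O7 distance of 2.20 Å at the transition state. The forecast of 1.95 Å for C2-O7 was 0.25 Å too short.

Lengths alone do not say how much bonding is left, and for that a convention is needed: charges are IAO charges and bond orders are Wiberg bond orders in the IAO basis, at B3LYP-D3(BJ)/def2-SVP. On that scale the saddle point carries a bond order of 0.36 for C2-C9 at the transition state and a bond order of 0.24 for C2-O7. How far along is each bond? C2-C9 has covered 37% of the way to its product bond order, while C2-O7 has covered 77% of the way to its product bond order. Which motion carries the molecule over the top? Of the stretching of the two forming and breaking bonds in the imaginary mode, C2-O7 makes up 81%. The two flanking bonds of the four-atom ring can be asked about as well: the computed values are a bond order of 1.44 for C4-O7 at the transition state and a bond order of 1.28 for C4-C9.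

What of the oxygen that is being released? The charge analysis assigns -0.33 e on O7 at the reactant end of the path and -0.53 e on O7 at the transition state.

Where, then, does the saddle point stand on the path as a whole? The two forming and breaking bonds have made 57% of their change in bond order on average. As to its position, the blind forecast that the transition state would be central holds: this is a central transition state.

The energies remain, and they need their convention too: energies are given in electronic energy at ωB97M-V/def2-TZVP//B3LYP-D3(BJ)/def2-SVP in the gas phase, unless something else is named, and a barrier is counted from the minimum at the reactant end of the path. What separates the two ends of the path? The two minima are linked by a 1.3 kcal/mol reaction energy in electronic energy between the minima at the two ends of the path at ωB97M-V/def2-TZVP//B3LYP-D3(BJ)/def2-SVP in the gas phase. How high is the climb between them? The saddle point stands as a 60.1 kcal/mol barrier in electronic energy above the minimum at the reactant end of the path at ωB97M-V/def2-TZVP//B3LYP-D3(BJ)/def2-SVP in the gas phase. For this height, the blind forecast of 44.0 kcal/mol for the barrier in electronic energy above the minimum at the reactant end of the path at ωB97M-V/def2-TZVP//B3LYP-D3(BJ)/def2-SVP in the gas phase was 16.1 kcal/mol too low.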